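As drawn, `C[C:2](O)=[O:3].C[CH2:8][CH2:1][NH2:9]>>[NH:9]=[CH2:1].C[C:2](O)([OH:3])[CH2:8]C` places a methyl group and a hydroxyl group on C2, the carbonyl carbon of acetic acid, whose double bond runs to O3; in propylamine an amino group sits on the methylene C1, and the neighbouring methylene C8 carries the terminal methyl group. In this step, as in every member of its class, a carbon-carbon bond forms, a hydrogen-oxygen bond forms, a carbon-carbon bond breaks, a hydrogen-nitrogen bond breaks, a carbon-nitrogen single bond becomes a double bond and a carbon-oxygen double bond becomes a single bond; the members are steps that start from two molecules, all from a public data set and recomputed here. In the steps of one class the same bonds change and the same ones share an atom; the members have at most 10 non-hydrogen atoms. The chain of propylamine is cut at C1-C8, which breaks, and C8 with its methyl group ends up on the carbonyl carbon through the new bond C8-C2. N9-H9 breaks as well, and H9-O3 forms, which hands the amine hydrogen H9 over to the carbonyl oxygen. C1-N9 rises to a double bond, and C2-O3 drops to a single bond. At the saddle point the reacting atoms C2, O3, H9, N9, C1 and C8 form a ring of six atoms. The products are the imine `[CH2:1]=[NH:9]`, with one hydrogen left on N9 and two on C1, and the geminal diol `C[CH2:8][C:2](C)(O)[OH:3]`, whose C2 now bears two hydroxyl groups, the original methyl group and a new ethyl group. Geometries from B3LYP-D3(BJ)/def2-SVP; on them electronic energies in the gas phase, barriers from the separated molecules. The barrier of this step: 80.9 kcal/mol at B3LYP/def2-SVP; 73.3 kcal/mol at B3LYP-D3(BJ)/def2-SVP; the move, -7.6 kcal/mol. Over 98 steps of the class, computed alike, that change has a median of -7.1 kcal/mol; its middle eight tenths run from -8.4 kcal/mol to -5.4 kcal/mol: this step lies inside that span. The barrier at B3LYP-D3(BJ)/def2-SVP of a next step computed alike is estimated by its barrier at B3LYP/def2-SVP with the class's median added, give or take 1.7 kcal/mol: eight of ten or more of the counted steps lay inside. Left as it stands, this step's 80.9 kcal/mol at B3LYP/def2-SVP lies 7.6 kcal/mol from its barrier at B3LYP-D3(BJ)/def2-SVP; with the median added the sum reads 73.8 kcal/mol and misses by 0.5 kcal/mol: within the allowance. This step belongs to the 98 steps counted.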